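Which bonds are new and which are gone on the product side of the step `c1ccc([C:9]#[N+:3][CH2-:2])cc1.C[C:6](C(F)F)=[O:8]>>C[C@:6]1(C(F)F)[C:9](c2ccccc2)=[N:3][CH2:2][O:8]1`?

The answer starts at the reacting atoms of the two molecules. In `c1ccc([C:9]#[N+:3][CH2-:2])cc1` a phenyl ring sits on C9, and C9 is joined by a triple bond to N3, which bears a formal positive charge. N3 is bonded in turn to C2, a methylene end with two hydrogens and a formal negative charge. In `C[C:6](C(F)F)=[O:8]` the carbonyl carbon C6 bears a methyl group and a difluoromethyl group and is doubly bonded to O8. The step drawn here, read from left to right, is a 1,3-dipolar cycloaddition of a nitrile ylide to a carbonyl group.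

The product `C[C@@:6]1(C(F)F)[O:8][CH2:2][N:3]=[C:9]1c1ccccc1` is a single neutral molecule with a five-membered ring that contains one oxygen and one nitrogen. Two bonds form in this step. C9-C6 is a new bond between the phenyl-bearing carbon of the ylide and the carbonyl carbon, and C2-O8 is a new bond between the methylene end and the carbonyl oxygen. The ring atoms, in sequence, are C6, C9, N3, C2 and O8. The carbonyl bond C6-O8 drops to a single bond. The triple bond of the ylide appears as a double bond in the product, and the formal charges on N3 and C2 are gone. On the product side, C9 has three neighbours: the phenyl ring, C6 and N3. C6 bears four different groups, namely the methyl group, the difluoromethyl group, O8 and C9, and the product is drawn with one defined configuration at this carbon.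

All energies are electronic energies in the gas phase; the two levels differ in how the energy is computed, not in the structures: the geometries are those of B3LYP-D3(BJ)/def2-SVP; reaction energies are differences between the separate, relaxed molecules of the two sides. From B3LYP-D3(BJ)/def2-SVP to B3LYP-D3(BJ)/def2-TZVP this step's reaction energy goes from -58.6 kcal/mol to -51.2 kcal/mol: the reaction energy shifts by +7.4 kcal/mol. In this class, with 51 steps counted, the median shift is +4.8 kcal/mol, with eight of ten between +3.8 kcal/mol and +7.0 kcal/mol; this step, one of those counted, lies over that span. For a further step in this class, add 4.8 kcal/mol to its reaction energy at B3LYP-D3(BJ)/def2-SVP to estimate the one at B3LYP-D3(BJ)/def2-TZVP, usually to within 2.2 kcal/mol (how far that span reaches from its median); it is the shift's spread that the margin measures: how near either level comes to the true value is another matter. For this step the rule yields -58.6 kcal/mol plus 4.8 kcal/mol, that is -53.8 kcal/mol; the calculation at B3LYP-D3(BJ)/def2-TZVP has -51.2 kcal/mol, a gap of 2.6 kcal/mol, outside the margin.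

How often such an estimate holds was counted on some computed cases of the class; for further cases it may hold less often.

With the geometries unchanged, a better level, ωB97M-V/def2-TZVP, gives this step a reaction energy of -62.6 kcal/mol.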